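`C=CC[N+:4](=[CH2:7])[O-:2].N#CC[CH:6]=[CH2:1]`

Let us start at the ring. The atoms that react are C7, N4 and O2 on one partner and C6 and C1 on the other, and closed up they make a ring of five atoms: C7, N4, O2, C6, C1 and back to C7. The whole step, with labels, is `C=CC[N+:4](=[CH2:7])[O-:2].N#CC[CH:6]=[CH2:1]>>C=CC[N:4]1[CH2:7][CH2:1][C@@H:6](CC#N)[O:2]1`.

We draw the partners side by side. In `C=CC[N+:4](=[CH2:7])[O-:2]` the nitrogen N4 carries a formal positive charge, a double bond to the methylene carbon C7, the oxygen O2 with its formal negative charge, and an allyl group that stays as it is. In `N#CC[CH:6]=[CH2:1]` the terminal methylene C1 is doubly bonded to C6, and C6 bears the cyanomethyl group. In the product `C=CC[N:4]1[CH2:7][CH2:1][C@@H:6](CC#N)[O:2]1` two new bonds appear: C7-C1 forms and O2-C6 forms. C7-N4 drops to a single bond, and C1-C6 drops to a single bond as well. The oxygen ends up on the substituted carbon C6, and the transition state the calculation describes is the exo one.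

What do we want to know? Where on the path does the transition state lie? How long are the two new bonds there, and what bond orders do they carry? How high is the climb? And where do the atoms stand at the product end?

Two conventions go up in the corner of the board. For the bonds, bond orders are Wiberg bond orders in the IAO basis and charges are IAO charges. For the energies, unless something else is named, an energy here is an electronic energy at B3LYP-D3(BJ)/def2-SVP in the gas phase, and a barrier is counted from the complex of the two partners.

Now we walk along the path. As to its shape, the path runs in one stage. The place to stop is the top, and there we look at the two gaps that are closing, the carbon-carbon one and the oxygen-carbon one. In the computed path, 49% into the stretch of the path in which the bonds change, the electronic energy at B3LYP-D3(BJ)/def2-SVP in the gas phase stands at 12.4 kcal/mol above the complex of the two partners; C7-C1 is 2.12 Å long (bond order 0.43), O2-C6 is 2.14 Å long (0.33). On the position of that point, the transition state lies at 49% of the stretch of the path in which the bonds change, and judged by how far the bond changes have come, the transition state is early.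

So how high is the climb? The optimised structures yield a barrier of 12.4 kcal/mol in electronic energy above the complex of the two partners at B3LYP-D3(BJ)/def2-SVP in the gas phase. On the same geometries, the second level returns a barrier of 15.9 kcal/mol in electronic energy above the complex of the two partners at ωB97M-V/def2-TZVP//B3LYP-D3(BJ)/def2-SVP in the gas phase.

Past the top we keep our eyes on the same two contacts and ask where each reaches its midpoint. For the carbon-carbon contact, C7-C1 is half changed at 53% of the stretch of the path in which the bonds change. For the oxygen-carbon contact, O2-C6 is half changed at 61% of that stretch.

What remains is the product end of the stretch, where we look once again at the lengths and bond orders of the two ring-closing bonds and at the energy. There, 98% into the stretch of the path in which the bonds change, the electronic energy at B3LYP-D3(BJ)/def2-SVP in the gas phase stands at 17.9 kcal/mol below the complex of the two partners; C7-C1 is 1.57 Å long (bond order 0.96), O2-C6 is 1.60 Å long (0.85).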